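Groups around the reacting atoms, read straight off the drawing `C/[C:1](=[CH:9]/[C:3](c1c(F)c(F)c(F)c(F)c1F)=[O:7])[O:2][SiH3:5]>>C[C:1](/[CH:9]=[C:3](/c1c(F)c(F)c(F)c(F)c1F)[O:7][SiH3:5])=[O:2]`: C1 carries a methyl group and O2, C9 carries one hydrogen and stands between C1 and C3, and C3 carries a pentafluorophenyl ring and O7. As drawn, from left to right, this step is a 1,5-shift of a silyl group between the two oxygens of a silyl enol ether of a 1,3-dicarbonyl compound.

The group that changes places is built on Si5, a silicon with three hydrogens and no carbon on it. In the reactant it is attached to O2, the enol oxygen on C1. C1 is double-bonded to C9, and that double bond is drawn with O2 and C3 cis to each other. C3 is a ketone carbon, with O7 as its carbonyl oxygen. The aryl ring on C3 holds five fluorines, one on every ring carbon apart from the one attached to C3. The chain O2, C1, C9, C3, O7 links the two oxygens, and Si5 stands on one end of it.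

Two bonds are made or lost: O7-Si5 forms and O2-Si5 breaks. Along the chain, C1-O2 rises to a double bond, C9-C1 drops to a single bond, C3-C9 rises to a double bond and O7-C3 drops to a single bond. The bonds of the methyl group, the aryl ring, the hydrogen on C9 and the three hydrogens on Si5 stay as drawn. In the product, C1 bears the ketone oxygen O2 beside its methyl group, C3 bears the silylated oxygen O7 beside the aryl ring, and the new double bond is drawn with O7 and C1 cis.

Geometries from B3LYP-D3(BJ)/def2-SVP; on them electronic energies in the gas phase, barriers from the reactant at its lowest located minimum. +0.6 kcal/mol: by so much this step's barrier moves from B3LYP-D3(BJ)/def2-SVP, 5.6 kcal/mol, to B3LYP-D3(BJ)/def2-TZVP, 6.2 kcal/mol. Among the 49 steps of its class computed alike the median move is +0.8 kcal/mol; between +0.2 kcal/mol and +1.5 kcal/mol lie eight of ten: this step lies inside that span. In eight of ten or more of these steps the class's median, added to the barrier at B3LYP-D3(BJ)/def2-SVP, gave the barrier at B3LYP-D3(BJ)/def2-TZVP to within 0.7 kcal/mol: on a next step of the class computed alike allow for that much. For this step the sum is 6.4 kcal/mol and the barrier at B3LYP-D3(BJ)/def2-TZVP 6.2 kcal/mol: 0.2 kcal/mol apart, within the allowance.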